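`COc1ccc(/[CH:6]=[CH:2]\[CH2:3][N:8]=[N+:9]=[N-:4])cc1>>COc1ccc([C@@H:6]([CH:2]=[CH2:3])[N:4]=[N+:9]=[N-:8])cc1`

`CC(C)(C)/[CH:6]=[CH:2]\[CH2:3][N:8]=[N+:9]=[N-:4]>>CC(C)(C)[C@H:6]([CH:2]=[CH2:3])[N:4]=[N+:9]=[N-:8]`

Each of the two reactions drawn here, read from left to right, is a [3,3]-sigmatropic shift of an allylic azide (Winstein rearrangement).

The two structures differ at one place, the group on C6: a 4-methoxyphenyl group in the 4-methoxyphenyl member and a tert-butyl group in the tert-butyl member. In the 4-methoxyphenyl member, C6 is bonded to a carbon of a benzene ring that carries a methoxy group at the opposite ring position. In the tert-butyl member, C6 is bonded to a quaternary carbon bearing three methyl groups. The rest of the drawing is common to both reactants: a double bond joins C6 and C2, C2 is bonded to the methylene carbon C3, and C3 carries the azide chain of N8, N9 and N4, with N4 at its free end. In both members, the bond N4-C6 forms and the bond N8-C3 breaks. C2-C6 drops to a single bond, and C3-C2 rises to a double bond. The varied group therefore sits directly on a reacting atom, the carbon that gains a bond to nitrogen. Each product is an azide in which C6 carries hydrogen, the varied group, N4 and a vinyl group made up of C2 and C3, while N8 is now the free end of the azide chain.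

Either member's barrier starts from the reactant at its lowest located minimum; electronic energy and the gas phase apply to every barrier here; no lower barrier is named where the two lie within 1.0 kcal/mol; no structure is optimised anew for either level: the geometries are those of B3LYP-D3(BJ)/def2-SVP.

At B3LYP-D3(BJ)/def2-SVP one finds a barrier of 26.0 kcal/mol for the 4-methoxyphenyl member and of 24.3 kcal/mol for the tert-butyl member; between the two lies a gap of 1.7 kcal/mol, the tert-butyl member being the lower.

The 4-methoxyphenyl member comes to a barrier of 23.2 kcal/mol at B3LYP-D3(BJ)/def2-TZVP, the tert-butyl member to one of 22.3 kcal/mol, a gap of 0.9 kcal/mol: too close to call.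

The 4-methoxyphenyl member's barrier moves by -2.8 kcal/mol from B3LYP-D3(BJ)/def2-SVP to B3LYP-D3(BJ)/def2-TZVP, the tert-butyl member's by -2.0 kcal/mol; with its sign, as the tert-butyl member's barrier less the 4-methoxyphenyl member's, the gap reads -1.7 kcal/mol and then -0.9 kcal/mol: a move of 0.8 kcal/mol.

Over 106 counted pairs, made of 82 reactions of this class, the sizes of the moves have these medians: 2.3 kcal/mol for a barrier, 0.4 kcal/mol for a gap; for eight of ten gaps the move is 0.9 kcal/mol or less; among the 92 pairs with a called gap at B3LYP-D3(BJ)/def2-SVP the order is the same at B3LYP-D3(BJ)/def2-TZVP for 86, the other way round for none and too close to call for 6; this pair is one of those counted.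

If a further pair of this class is in question, carry the gap over from B3LYP-D3(BJ)/def2-SVP to B3LYP-D3(BJ)/def2-TZVP unchanged and allow 0.9 kcal/mol, which covers eight cases of ten; a single barrier is another matter: its median move, 2.3 kcal/mol, is at least twice the gap's, 0.4 kcal/mol; none of these numbers says how accurate either level is.

This pair's own move of the gap, 0.8 kcal/mol, lies within the 0.9 kcal/mol that covers eight cases of ten; the tert-butyl member has the lower barrier at B3LYP-D3(BJ)/def2-SVP; at B3LYP-D3(BJ)/def2-TZVP the two are too close to call.

How often such an estimate holds was counted on some computed cases of the class; for further cases it may hold less often.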